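Bonds in play, read off `O=C1CC/[N+:4](=[CH:2]/c2ccc(Br)cc2)[N-:9]1.C[CH:8]=[O:7]>>C[C@H:8]1[N:9]2C(=O)CC[N:4]2[C@@H:2](c2ccc(Br)cc2)[O:7]1`: C2-O7 forms, N9-C8 forms, C2-N4 drops to a single bond and O7-C8 drops to a single bond. As drawn, from left to right, this step is a 1,3-dipolar cycloaddition of an azomethine imine to a carbonyl group.

Now the partners, for my own later use. The dipole `O=C1CC/[N+:4](=[CH:2]/c2ccc(Br)cc2)[N-:9]1` is a five-membered ring with a carbonyl group in it. N4 carries the formal plus charge and N9 the formal minus charge. C2 is double-bonded to N4, and it bears the bromophenyl ring. The aldehyde `C[CH:8]=[O:7]` brings C8, with its methyl group, double-bonded to O7. The product as drawn has two five-membered rings that share the nitrogen-nitrogen bond. The transition state is the exo one: the methyl group on C8 points away from the dipole's middle atom, N4.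

Open for now: how high is the saddle point? From which starting point is that height counted? How much does the height move when the level changes on the same structures? And where does the step end up?

One convention for these notes: unless something else is named, an energy here is an electronic energy at ωB97M-V/def2-TZVP on geometries from B3LYP-D3(BJ)/def2-SVP in the gas phase and a barrier is counted from the separated molecules. This saddle point comes with a barrier of 6.5 kcal/mol at ωB97M-V/def2-TZVP//B3LYP-D3(BJ)/def2-SVP in the gas phase, in electronic energy, above the separated molecules.

The same saddle point also comes with a barrier of 16.2 kcal/mol at ωB97M-V/def2-TZVP//B3LYP-D3(BJ)/def2-SVP in the gas phase, in electronic energy, above the complex of the two partners. How far apart do the two zeros lie on the level that made the geometries? Counted from the complex of the two partners the barrier in electronic energy at B3LYP-D3(BJ)/def2-SVP in the gas phase is 11.4 kcal/mol higher than counted from the separated molecules. One caution: in a basis of this size each partner borrows the other's basis functions once the two are close, which lowers the complex and the transition state by a few kcal/mol against the separated molecules (basis-set superposition).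

Keep the structures and swap the level: what happens to the barrier? Keeping the structures of the saddle point and of the minima on both sides as B3LYP-D3(BJ)/def2-SVP gave them, the barrier in electronic energy above the separated molecules in the gas phase is 7.1 kcal/mol at B3LYP-D3(BJ)/def2-SVP, 7.0 kcal/mol at B3LYP-D3(BJ)/6-31G(d), 5.1 kcal/mol at M06-2X/6-31G(d), 8.9 kcal/mol at PBE0-D3(BJ)/def2-TZVP and 6.5 kcal/mol at ωB97M-V/def2-TZVP.

Now the shifts against the geometry's own level, one at a time. Going from B3LYP-D3(BJ)/def2-SVP to B3LYP-D3(BJ)/6-31G(d)//B3LYP-D3(BJ)/def2-SVP, in electronic energy in the gas phase, moves the barrier, counted from the separated molecules, by 0.1 kcal/mol: the two values count as about the same. Next, going from B3LYP-D3(BJ)/def2-SVP to M06-2X/6-31G(d)//B3LYP-D3(BJ)/def2-SVP, in electronic energy in the gas phase, lowers the barrier, counted from the separated molecules, by 2.0 kcal/mol. Then, going from B3LYP-D3(BJ)/def2-SVP to PBE0-D3(BJ)/def2-TZVP//B3LYP-D3(BJ)/def2-SVP, in electronic energy in the gas phase, raises the barrier, counted from the separated molecules, by 1.8 kcal/mol.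

Where does the step lead? The calculation shows a -6.9 kcal/mol reaction energy at B3LYP-D3(BJ)/def2-SVP in the gas phase, in electronic energy, between the minima at the two ends of the path. The step has a -14.8 kcal/mol reaction energy at ωB97M-V/def2-TZVP//B3LYP-D3(BJ)/def2-SVP in the gas phase, in electronic energy, between the minima at the two ends of the path.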